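The two partners are `[H]/[N:2]=[CH:1]/N=C` and `C#[C:3][CH:9](C)[OH:6]`. In the first, C1 is doubly bonded to N2, which carries a hydrogen, and C1 also bears a second nitrogen that is itself doubly bonded to a methylene end. In the second, C9 carries four different things: a methyl group, a hydrogen, the hydroxyl oxygen O6 with its hydrogen H6, and the ethynyl group through C3. The products are `C[CH:9]=[O:6]` and `C#[C:3][CH:1](N=C)[NH2:2]`. Comparing the two sides shows what has to happen. C3-C1 forms and H6-N2 forms, while C9-C3 breaks and O6-H6 breaks. C9-O6 rises to a double bond and C1-N2 drops to a single bond. The ethynyl group and the hydroxyl hydrogen therefore both pass from one molecule to the other, and the reacting atoms C1, N2, H6, O6, C9 and C3 form a ring of six atoms at the transition state.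

From the structures alone, a forecaster reasoned as follows. The forecaster thought that moving the proton from O6 to N2 would leave the oxygen alkoxide-like. That oxygen should then push electrons toward C9 and expel the ethynyl group. On the other side, the forecaster argued that the protonated nitrogen would make C1 the stronger acceptor, while the second nitrogen on C1 was expected to soften it again and add to the cost. The forecaster concluded that C9-C3 would loosen before C3-C1 is made, since the departure of C3 should be driven by the developing alkoxide. The proton was expected to run ahead of the carbon group, so the forecaster pictured a path in two stages through a single saddle point. With both carbon-carbon bonds expected to be partly changed there, the forecaster judged that the transition state would be central. For the height of the barrier, the forecaster assumed that shuttling a carbon group should cost more than shuttling a hydride.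

Two conventions are needed to follow the path: bond orders are Wiberg bond orders in the IAO basis, and energies are given in electronic energy at B3LYP-D3(BJ)/def2-SVP in the gas phase, unless something else is named, and a barrier is counted from the complex of the two partners. On the way up, the thing to look at is where H6 stands between O6 and N2, and what the two bonds of C3 look like at the same place: at 24% of the stretch of the path in which the bonds change the electronic energy at B3LYP-D3(BJ)/def2-SVP in the gas phase is 38.0 kcal/mol above the complex of the two partners, with C3-C1 at 2.59 Å (bond order 0.06), H6-N2 at 1.33 Å (0.39), C9-C3 at 1.89 Å (0.72), O6-H6 at 1.16 Å (0.49). As to the location of the saddle point, the transition state lies at 44% of the stretch of the path in which the bonds change. The blind forecast that the transition state would be central holds: judged by how far the bond changes have come, the transition state is central. The top of the profile corresponds to a 46.5 kcal/mol barrier in electronic energy above the complex of the two partners at B3LYP-D3(BJ)/def2-SVP in the gas phase, and single-point energies on the same geometries give a 51.2 kcal/mol barrier in electronic energy above the complex of the two partners at ωB97M-V/def2-TZVP//B3LYP-D3(BJ)/def2-SVP in the gas phase. Regarding this height, the blind forecast of 32.0 kcal/mol for the barrier in electronic energy above the complex of the two partners at B3LYP-D3(BJ)/def2-SVP in the gas phase came out 14.5 kcal/mol too low. At the product end of the stretch the same four bonds can be inspected again: at 100% of the stretch of the path in which the bonds change the electronic energy at B3LYP-D3(BJ)/def2-SVP in the gas phase is 18.6 kcal/mol above the complex of the two partners, with C3-C1 at 1.64 Å (bond order 0.89), H6-N2 at 1.02 Å (0.86), C9-C3 at 2.66 Å (0.04), O6-H6 at 1.88 Å (0.05). Now the sequence of the two carbon-carbon bonds. The blind forecast that C9-C3 would change before C3-C1 along the path holds: along the path C9-C3 changes before C3-C1. For the proton, along the path O6-H6 and H6-N2 change together, and along the path C3-C1 lags behind H6-N2. What remains is the overall form of the path: the blind forecast that the path would run in two stages does not hold: along the path the bonds change in one stage.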